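A: Begin with the drawn reactant, `[H]/[N:1]=[C:2](/[C:8](O)=[N:9]/N)[NH:4]C`. C2 carries three things: the imine nitrogen N1, the methylamino nitrogen N4, and the neighbouring carbon C8. C8 bears a hydroxyl group and is doubly bonded to N9, and N9 holds an amino group.

B: And the product, `C[NH:4][N:9](N)[C:8](O)=[C:2]=[NH:1]`?

A: There N4 sits on N9, with its methyl group still attached. The bond N4-C2 breaks and the bond N4-N9 forms. The methylamino group shifts from carbon to nitrogen.

B: What happens along the backbone?

A: C8-N9 drops to a single bond, and C8-C2 rises to a double bond. C2 ends with two double bonds, one to C8 and one to N1.

B: Which atoms take part at the saddle point?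

A: N4, C2, C8 and N9. At the saddle point the reacting atoms form a ring of four atoms.

B: Then the open questions are these. How high is the climb, how high does the product lie, and how much does the climb move when the functional and basis set change?

A: A convention is needed before any energy: what follows is electronic energy at B3LYP-D3(BJ)/def2-SVP in the gas phase wherever nothing else is named, with each barrier counted from the minimum at the reactant end of the path.

B: What does the geometry's own level give for the climb?

A: The calculation gives a barrier of 105.0 kcal/mol in electronic energy above the minimum at the reactant end of the path at B3LYP-D3(BJ)/def2-SVP in the gas phase.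

B: And for the product end?

A: The calculation gives a reaction energy of 73.0 kcal/mol in electronic energy between the minima at the two ends of the path at B3LYP-D3(BJ)/def2-SVP in the gas phase.

B: Now take away the dispersion term and keep the rest.

A: That single point yields a barrier of 105.8 kcal/mol in electronic energy above the minimum at the reactant end of the path at B3LYP/def2-SVP//B3LYP-D3(BJ)/def2-SVP in the gas phase. As for the correction itself, at B3LYP-D3(BJ)/def2-SVP, in electronic energy, the D3(BJ) dispersion term moves the barrier, counted from the minimum at the reactant end of the path, by 0.8 kcal/mol, which counts as about the same.

B: Next functional, with the other basis set.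

A: The calculation gives a barrier of 104.3 kcal/mol in electronic energy above the minimum at the reactant end of the path at M06-2X/def2-TZVP//B3LYP-D3(BJ)/def2-SVP in the gas phase, and it gives a reaction energy of 72.5 kcal/mol in electronic energy between the minima at the two ends of the path at M06-2X/def2-TZVP//B3LYP-D3(BJ)/def2-SVP in the gas phase. Against the starting level, going from B3LYP-D3(BJ)/def2-SVP to M06-2X/def2-TZVP//B3LYP-D3(BJ)/def2-SVP, in electronic energy in the gas phase, moves the barrier, counted from the minimum at the reactant end of the path, by 0.7 kcal/mol, which counts as about the same.

B: And the remaining functional?

A: For the product end the calculation gives a reaction energy of 72.3 kcal/mol in electronic energy between the minima at the two ends of the path at ωB97M-V/def2-TZVP//B3LYP-D3(BJ)/def2-SVP in the gas phase. For the climb it gives a barrier of 103.3 kcal/mol in electronic energy above the minimum at the reactant end of the path at ωB97M-V/def2-TZVP//B3LYP-D3(BJ)/def2-SVP in the gas phase.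

B: What is the shift there?

A: By the calculation, going from B3LYP-D3(BJ)/def2-SVP to ωB97M-V/def2-TZVP//B3LYP-D3(BJ)/def2-SVP, in electronic energy in the gas phase, lowers the barrier, counted from the minimum at the reactant end of the path, by 1.7 kcal/mol.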